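In `FC(F)(F)c1cc[nH:5]c(=[S:2])c1.[OH2:6]>>FC(F)(F)c1cc[n:5]c([SH:2])c1.[OH2:6]`, H5-N5 and O6-H6 have to break while H5-O6 and S2-H6 form. The water oxygen O6 takes H5 from N5 and gives up H6 to S2, all in the same step. What has to be known at the outset is what else differs between the two reactions. One group differs: `FC(F)(F)c1cc[nH:5]c(=[S:2])c1` carries the trifluoromethyl group and `COc1cc[nH:5]c(=[S:2])c1` the methoxy group, on the ring carbon across from N5. That carbon gains and loses no bond, and it stands next to no reacting atom.

Does a change at that distance reach the barrier at all? If it does, does it reach all four bonds, or the charges on the atoms that trade hydrogens? And where does each reaction end? None of this can be read off the drawing.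

A barrier needs its terms fixed: barriers are counted from the separated molecules; the geometries were optimised in that medium too; unless something else is named they are given in electronic energy, in a conductor-like polarizable continuum model of water, at ωB97M-V/def2-TZVP//B3LYP-D3(BJ)/ma-def2-SVP (with p functions on hydrogen). In the calculation, going from the trifluoromethyl member to the methoxy member raises the barrier in electronic energy above the separated molecules at ωB97M-V/def2-TZVP//B3LYP-D3(BJ)/ma-def2-SVP (with p functions on hydrogen) in a conductor-like polarizable continuum model of water by 2.5 kcal/mol, from 12.1 kcal/mol to 14.6 kcal/mol.

What do the two transition states look like? The measure of progress has to be pinned down: the charges are IAO charges and the bond orders are of Wiberg's kind, in the IAO basis, at B3LYP-D3(BJ)/ma-def2-SVP (with p functions on hydrogen). As for the position on the path, the transition state is late in both members.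

The bond to ask about now is H5-N5, on the atom facing the group. Has it come as far as H5-O6, the bond that H5 moves into? At the transition state of the trifluoromethyl member, H5-N5 and H5-O6 are about equally far along, and H5-N5 and H5-O6 are about equally far along at the transition state of the methoxy member. What of O6-H6, the other bond that breaks? At the transition state of the trifluoromethyl member, H5-N5 is further along than O6-H6, and H5-N5 is further along than O6-H6 at the transition state of the methoxy member. And S2-H6, the new bond at sulfur? At the transition state of the trifluoromethyl member, S2-H6 is less advanced than H5-N5, and at the transition state of the methoxy member, H5-N5 is further along than S2-H6.

Do the members part anywhere in these bonds, or in the charges on the hydrogens and on sulfur? Here the two members are about the same in the share of its change in bond order that H5-O6 has made, the share of its change in bond order that S2-H6 has made, the share of its change in bond order that H5-N5 has made, the share of its change in bond order that O6-H6 has made, the charge on H5, the charge on S2 and the charge on H6, all at the transition state.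

That leaves O6 and N5 to inspect. At the water oxygen, the charge on O6 at the transition state of the methoxy member, -0.63 e, is more negative than that at the transition state of the trifluoromethyl member, -0.60 e. The ring nitrogen carries -0.26 e on N5 at the transition state of the trifluoromethyl member, set beside -0.28 e on N5 at the transition state of the methoxy member.

Where does the step end? Here the reaction energy in electronic energy between the separate, relaxed molecules of the two sides at ωB97M-V/def2-TZVP//B3LYP-D3(BJ)/ma-def2-SVP (with p functions on hydrogen) in a conductor-like polarizable continuum model of water for the trifluoromethyl member, 6.2 kcal/mol, is lower than that for the methoxy member, 9.1 kcal/mol.

A sceptic asks for the barrier once more, from the geometry calculation itself: the barrier in electronic energy above the separated molecules at B3LYP-D3(BJ)/ma-def2-SVP (with p functions on hydrogen) in a conductor-like polarizable continuum model of water for the methoxy member, 13.2 kcal/mol, is higher than that for the trifluoromethyl member, 11.1 kcal/mol.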